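`Fc1ccc([N:7]=[N+:4]=[N-:3])cc1.CCO[C:1]#[CH:9]`

The question to answer is this: when one azide adds to a series of alkynes that differ in a single group, which other computed quantities change from member to member along with the barrier?

The one position that varies is the group on C1 of the alkyne, and four groups are tried there: ethoxy, cyclopropyl, methoxymethyl and methoxy. The partner stays the same throughout, the azide `Fc1ccc([N:7]=[N+:4]=[N-:3])cc1`, in which a chain of three nitrogens hangs on a benzene ring that carries a fluorine on the carbon across from the chain. N7 is the nitrogen bonded to that ring, N4 carries the formal positive charge, and N3, at the free end of the chain, carries the formal negative charge. The four alkynes are `[CH:9]#[C:1]OCC`, `[CH:9]#[C:1]C1CC1`, `[CH:9]#[C:1]COC` and `[CH:9]#[C:1]OC`. Each has a terminal triple bond between C1, which bears the group, and C9, which bears a hydrogen.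

The step for the ethoxy member is drawn as `Fc1ccc([N:7]=[N+:4]=[N-:3])cc1.CCO[C:1]#[CH:9]>>CCO[c:1]1[n:7](-c2ccc(F)cc2)[n:4][n:3][cH:9]1`, and the other three are drawn alike, each with its own group on C1. Two bonds form, N7-C1 and N3-C9, and nothing is drawn as breaking. The product `CCO[c:1]1[cH:9][n:3][n:4][n:7]1-c1ccc(F)cc1` holds a new ring of five atoms: C1, N7, N4, N3 and C9. The formal charges of the azide are gone from it. N7 now bears the fluorinated benzene ring and is bonded to C1, so the varied group and that benzene ring end up on neighbouring ring atoms. C9 keeps its hydrogen and is bonded to N3. The products of the other members, `Fc1ccc(-n2nncc2C2CC2)cc1`, `COCc1cnnn1-c1ccc(F)cc1` and `COc1cnnn1-c1ccc(F)cc1`, have the same ring and the same arrangement.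

The variation thus sits directly on a reacting atom: C1 takes up N7, and each group is attached to C1 through one atom of its own. By that atom the members fall into two pairs. Ethoxy and methoxy put an oxygen on C1, and they differ only on the other side of that oxygen, where an ethyl chain stands in place of a methyl group. Cyclopropyl and methoxymethyl put a carbon on C1. In the cyclopropyl member that carbon belongs to a ring of three carbons. In the methoxymethyl member it is a methylene carbon with an oxygen bonded to it, two bonds away from C1.

Two things are open. How high is the barrier in each member, and do the two pairs stand apart in it? And what else changes from one member to the next?

Now the barriers. Unless the sentence names something else, read every energy as electronic energy at ωB97M-V/def2-TZVP on geometries from B3LYP-D3(BJ)/def2-SVP in the gas phase and every barrier as measured from the separated molecules. Setting one member of each pair side by side, the calculation finds that the barrier in electronic energy above the separated molecules at ωB97M-V/def2-TZVP//B3LYP-D3(BJ)/def2-SVP in the gas phase for the methoxymethyl member, 17.4 kcal/mol, and that for the methoxy member, 18.2 kcal/mol, are about the same. The other two members make the second comparison: the barrier in electronic energy above the separated molecules at ωB97M-V/def2-TZVP//B3LYP-D3(BJ)/def2-SVP in the gas phase for the ethoxy member, 18.5 kcal/mol, and that for the cyclopropyl member, 19.2 kcal/mol, are about the same. Across all four there is a range of 1.8 kcal/mol between the lowest and the highest value of the barrier in electronic energy above the separated molecules at ωB97M-V/def2-TZVP//B3LYP-D3(BJ)/def2-SVP in the gas phase in the series.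

Which other quantity changes along with the barrier? One quantity at a time, beginning with the two ends of the step: how does the reaction energy run through the series? Computed across the members, in rising order of the reaction energy in electronic energy between the separate, relaxed molecules of the two sides at ωB97M-V/def2-TZVP//B3LYP-D3(BJ)/def2-SVP in the gas phase: the ethoxy member, -78.1 kcal/mol, and the methoxy member, -78.1 kcal/mol, about the same; the methoxymethyl member, -74.1 kcal/mol; the cyclopropyl member, -71.9 kcal/mol.

The remaining quantities belong to the transition state. By bond order is meant the Wiberg bond order in the IAO basis, by charge the IAO charge, at B3LYP-D3(BJ)/def2-SVP. Where on the path does that point lie? The transition state is early in all four members.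

How long are the two new bonds there? For the bond to the carbon that bears the group, in rising order of the length of N7-C1 at the transition state: the methoxy member, 2.18 Å, and the ethoxy member, 2.19 Å, about the same; the methoxymethyl member, 2.26 Å; the cyclopropyl member, 2.30 Å. For the bond to the carbon that bears the hydrogen, in rising order of the length of N3-C9 at the transition state: the cyclopropyl member, 2.09 Å, and the methoxymethyl member, 2.10 Å, about the same; the ethoxy member, 2.19 Å, and the methoxy member, 2.21 Å, about the same.

How far has each of the two bonds come in bond order, member by member? Of the pair with oxygen on C1, at the transition state of the ethoxy member, N3-C9 and N7-C1 are about equally far along, and at the transition state of the methoxy member, N3-C9 and N7-C1 are about equally far along. Of the pair with carbon on C1, N7-C1 stands at 20% of its change in bond order at the transition state of the methoxymethyl member, and N3-C9 stands at 25% of its change in bond order. In the same pair, N7-C1 stands at 18% of its change in bond order at the transition state of the cyclopropyl member, and N3-C9 stands at 25% of its change in bond order.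

The last quantity is the charge on the two carbons of the former triple bond. C1 bears the varied group and takes up N7. What charge does it hold at the transition state? In rising order of the charge on C1 at the transition state: the methoxymethyl member, -0.03 e; the cyclopropyl member, 0.01 e; the methoxy member, 0.17 e, and the ethoxy member, 0.18 e, about the same. And C9, the atom that takes up N3? In rising order of the charge on C9 at the transition state: the ethoxy member, -0.33 e, and the methoxy member, -0.33 e, about the same; the cyclopropyl member, -0.23 e, and the methoxymethyl member, -0.21 e, about the same.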